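Bonds to make in `c1ccc([C:10]([CH:1]=[C:2]=[O:9])=[O:4])cc1.C[C:3](CC(F)F)=[O:8]>>C[C@:3]1(CC(F)F)[O:4][C:10](c2ccccc2)=[CH:1][C:2](=[O:9])[O:8]1`: O4-C3 and C2-O8, both new on the product side, and no bond is gone outright. As drawn, from left to right, this step is a [4+2] cycloaddition of an alpha-oxoketene with a carbonyl compound to a 1,3-dioxin-4-one. Left partner, `[O:9]=[C:2]=[CH:1][C:10](=[O:4])c1ccccc1`: the alpha-oxoketene. From its phenyl ring the chain runs to C10, a ketone carbon with O4 as its oxygen, then to C1, a carbon with one hydrogen, then to C2, the ketene carbon, double-bonded to both C1 and O9. Right partner, `C[C:3](=[O:8])CC(F)F`: an unsymmetrical ketone. Its carbonyl carbon C3 holds O8, a methyl group and a methylene group, and that methylene leads on to a carbon with two fluorines and one hydrogen. Product, `C[C@@:3]1(CC(F)F)[O:8][C:2](=[O:9])[CH:1]=[C:10](c2ccccc2)[O:4]1`: a single six-membered ring, read as C3, O4, C10, C1, C2, O8. O4-C3 joins the oxygen of the ketene partner's ketone to the carbonyl carbon of the other partner. C2-O8 joins the other partner's oxygen to the ketene carbon. C3-O8 drops to a single bond, and so do O4-C10 and C1-C2, while C10-C1 rises to a double bond. In the ring, C10 bears the phenyl group and C1 its one hydrogen. C2 is now a carbonyl carbon with O9 outside the ring. C3 carries two ring oxygens, the methyl group and the fluorinated chain, and it is drawn with one configuration.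

The comparison is of electronic energies in the gas phase; the two levels differ in how the energy is computed, not in the structures: the geometries are those of B3LYP-D3(BJ)/def2-SVP; each reaction energy is taken between the separate, relaxed molecules of the two sides. The reaction energy of this step is -30.6 kcal/mol at M06-2X/def2-TZVP, -29.1 kcal/mol at ωB97M-V/def2-TZVP, a shift of +1.5 kcal/mol. Within the class, over 473 counted steps, the shift has a median of +1.9 kcal/mol, eight of ten from +1.2 kcal/mol to +2.5 kcal/mol; this step, one of those counted, lies inside that span. On a further step of the class, the estimate of the reaction energy at ωB97M-V/def2-TZVP is the value at M06-2X/def2-TZVP plus 1.9 kcal/mol, allowing 0.7 kcal/mol, that span's farthest reach from its median; the margin is on the shift between the two levels alone, not on how accurate either level is. This step by the rule: -30.6 kcal/mol plus 1.9 kcal/mol comes to -28.7 kcal/mol; at ωB97M-V/def2-TZVP the calculation gives -29.1 kcal/mol; the difference, 0.4 kcal/mol, is inside the margin.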